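An N-allyl nitrone with a methylene carbon and an anionic oxygen on its cationic nitrogen meets an alkene that carries a methyl and a methoxy group on one carbon and ends in a methylene group: `C=CC[N+:9](=[CH2:2])[O-:5].CO[C:6](C)=[CH2:8]>>C=CC[N:9]1[CH2:2][C@@:6](C)(OC)[CH2:8][O:5]1`. The drawn product is an isoxazolidine, a saturated ring of five atoms. Two bonds form, C2-C6 and O5-C8. In the calculation, where the path begins, the two partners lie side by side in one complex.

Atom by atom, the IAO charge, at B3LYP-D3(BJ)/def2-SVP, in e at the reactant end of the path, then at the transition state, then at the product end: C2 -0.26, -0.20, -0.17; N9 0.29, 0.15, -0.10; O5 -0.51, -0.42, -0.33; C6 0.23, 0.17, 0.22; C8 -0.43, -0.27, -0.06. N9 is the nitrogen of the nitrone, drawn with the positive formal charge and bonded to the allyl group, the methylene carbon and the oxygen; among the labelled atoms N9 has become more negative by 0.14 e on the way to the transition state, more than any other. C8 is the terminal methylene carbon of the alkene, the neighbour of the carbon that bears the methoxy group, and it is the atom that the nitrone oxygen joins; among the labelled atoms C8 has become more positive by 0.16 e on the way to the transition state, more than any other.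

The Wiberg bond orders (IAO basis, at B3LYP-D3(BJ)/def2-SVP) of the bonds that change, again at the reactant end of the path, the transition state and the product end: C2-C6 0.00, 0.43, 0.95; O5-C8 0.00, 0.39, 0.97; C2-N9 1.60, 1.32, 0.99; C6-C8 1.79, 1.41, 0.96; N9-O5 1.30, 1.20, 0.94. The reacting atoms close a ring of five atoms in an endo transition state, and within that ring the bonds that form or break have come about equally far at the transition state: between 41% and 45% of their change in bond order. Endo and exo go by the alkene's methyl group here, and not by its ether group. C2-C6 makes up 59% of the stretching of the two forming bonds in the transition state's imaginary mode (475i cm-1): the largest share. Reactant end of the path, transition state, product end: in that order, the sum of the Wiberg orders of the changing bonds that end at one atom: N9 (C2-N9 and N9-O5): 2.90, 2.52, 1.93, the transition state's neither the lowest nor the highest of the three by as much as 0.10; C8 (O5-C8 and C6-C8): 1.79, 1.80, 1.93, the transition state's neither the lowest nor the highest of the three by as much as 0.10. For the cycloaddition of the nitrone to the methoxy-substituted alkene the computed result is a 21.6 kcal/mol barrier in electronic energy above the separated molecules at ωB97M-V/def2-TZVP//B3LYP-D3(BJ)/def2-SVP in the gas phase.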